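I read the drawing before anything else: `C[C@H:8]1[CH:1]=[C:2](OC(F)(F)F)[CH2:7][S:4]1(=O)=O>>C/[CH:8]=[CH:1]/[C:2](OC(F)(F)F)=[CH2:7].O=[S:4]=O`. On the left I see a five-membered ring. S4 carries two oxo oxygens and is joined to C8 and to C7. C8 carries a methyl group and one hydrogen, and it is a stereocentre. C7 is a methylene carbon. C1 and C2 share the double bond of the ring. C2 carries the trifluoromethoxy group, and C1 carries one hydrogen. So C2 stands right next to C7, with C1 between C2 and C8.

Now the right side. I see two separate species. One is a chain running C8, C1, C2, C7, and the methyl and trifluoromethoxy groups stay on their carbons. The other is S4 with its two oxygens, free of carbon.

I list what has to change. C8-S4 breaks. C7-S4 breaks. C8-C1 rises to a double bond. C2-C7 rises to a double bond. C1-C2 drops to a single bond.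

The step drawn here, read from left to right, is a cheletropic loss of sulfur dioxide from a 3-sulfolene to a diene.

That gives me my questions. How high is the barrier? Where on the path does the transition state lie? Do the two carbon-sulfur bonds change together or one after the other? And how do the two ends of the path compare in energy?

I need my terms fixed before I go on. What follows is electronic energy at B3LYP-D3(BJ)/def2-SVP in the gas phase wherever nothing else is named, with each barrier counted from the minimum at the reactant end of the path. And bond orders are Wiberg bond orders in the IAO basis.

I start at the sulfur, since both breaking bonds meet there. I take a point on the climb and look at those two bonds: at 24% of the stretch of the path in which the bonds change the electronic energy at B3LYP-D3(BJ)/def2-SVP in the gas phase is 10.9 kcal/mol above the minimum at the reactant end of the path, with C8-S4 at 2.06 Å (bond order 0.58), C7-S4 at 1.92 Å (0.66).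

Next I want the top of the climb. Where is it? The transition state comes at 52% of the stretch of the path in which the bonds change. I place it on the scale of bond change too. Judged by how far the bond changes have come, the transition state is central. Does anything interrupt the path? The path runs in one stage.

How high is that top? The calculation gives an 18.4 kcal/mol barrier in electronic energy above the minimum at the reactant end of the path at B3LYP-D3(BJ)/def2-SVP in the gas phase. Beside it stands a 31.7 kcal/mol barrier in electronic energy above the minimum at the reactant end of the path at ωB97M-V/def2-TZVP//B3LYP-D3(BJ)/def2-SVP in the gas phase.

Now I take the two carbon-sulfur bonds one at a time and ask where each reaches its midpoint. C8-S4 is half changed at 46% of the stretch of the path in which the bonds change, and C7-S4 is half changed at 55% of that stretch.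

I go on beyond the transition state. I keep my eyes on the same two bonds, the ones that tie S4 to the chain. Beyond the saddle, at 76% of the stretch of the path in which the bonds change the electronic energy at B3LYP-D3(BJ)/def2-SVP in the gas phase is 13.4 kcal/mol above the minimum at the reactant end of the path, with C8-S4 at 2.66 Å (bond order 0.10), C7-S4 at 2.51 Å (0.17).

The point at 76% of that stretch is not the path's end: its energy stands 13.5 kcal/mol above the minimum at the product end of the path. The calculation puts the two ends at a reaction energy of -0.1 kcal/mol in electronic energy between the minima at the two ends of the path at B3LYP-D3(BJ)/def2-SVP in the gas phase. With the geometries unchanged, a better level, ωB97M-V/def2-TZVP, gives this step a reaction energy of +11.5 kcal/mol. In electronic energy the step is therefore uphill, not downhill.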